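In `C[NH:6][C:1](=[O:4])/[C:5](N)=[N:7]/N>>C[NH:6][N:7](N)[C:5](N)=[C:1]=[O:4]`, N6-N7 forms and N6-C1 breaks. Sorted by what happens to the bonds, this step stands with steps that start from one molecule, from a public data set, recomputed at one level, in which likewise a nitrogen-nitrogen bond forms, a carbon-nitrogen bond breaks, a carbon-carbon single bond becomes a double bond and a carbon-nitrogen double bond becomes a single bond. In the steps of one class the same bonds change and the same ones share an atom; the members have at most 9 non-hydrogen atoms. The reactant is an open chain. C1 is the carbonyl carbon of an amide, with O4 as its oxygen and N6 as the amide nitrogen, which bears a methyl group and a hydrogen. A single bond joins C1 to C5. C5 carries an amino group and a double bond to N7, and N7 carries a second amino group. N6 and N7 stand on the adjacent atoms C1 and C5 and share no bond in the reactant. C1-C5 rises to a double bond and C5-N7 drops to a single bond in the same step. At the saddle point, N6, C1, C5 and N7 make up a four-membered ring, and O4 lies outside it. The product is a ketene. N6, still bearing its methyl group and hydrogen, is now bonded to N7, which has three single bonds: to N6, to its amino group and to C5. C5 bears its amino group and a double bond to C1, and C1 is bonded to C5 and O4 alone. The two barriers told here count from the minimum at the reactant end of the path; in this class one molecule passes through the saddle point; all at B3LYP-D3(BJ)/def2-SVP in the gas phase, the geometries and harmonic frequencies too. No vibration is ever at rest; what all of them keep at absolute zero is the zero-point energy, and its change enters the barrier. A correction of -2.2 kcal/mol leads from this step's barrier of 86.9 kcal/mol in electronic energy to 84.7 kcal/mol with zero-point energy. -2.1 kcal/mol is the median correction over 56 of the class's steps, and -2.8 kcal/mol to -1.5 kcal/mol holds four in five of them; the step told here lies inside that range. With 2.1 kcal/mol taken off, the electronic barrier met the barrier with zero-point energy within 0.7 kcal/mol in at least four of five counted steps; the same serves for a further step of the class. 86.9 kcal/mol less 2.1 kcal/mol leaves 84.8 kcal/mol; computed: 84.7 kcal/mol; the gap, 0.1 kcal/mol, lies inside the margin.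

How often such an estimate holds was counted on some computed cases of the class; for further cases it may hold less often.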